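A: The forecaster had only the structures, the bonds that change, the level and the medium, and it had no number of the calculation: no energy, no length, no bond order. The step as drawn is `O=[S@:9]1[CH2:2][C:7](c2ccoc2)=[CH:3][CH2:4][O:1]1>>O=[S:9]=[O:1].c1cc([C:7](=[CH2:2])[CH:3]=[CH2:4])co1`.

B: Read the left side for me.

A: The ring holds six atoms: S9, C2, C7, C3, C4 and O1. S9 also carries a second oxygen outside the ring, and a furan ring sits on C7.

B: And what has to change?

A: C2-S9 and C4-O1 break. C7-C3 drops to a single bond, C2-C7 and C3-C4 rise to double bonds, and O1-S9 rises to a double bond. As drawn, from left to right, this step is a retro-hetero-Diels-Alder loss of sulfur dioxide from a sultine to a diene.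

B: What did the forecaster make of the carbon-sulfur bond?

A: The forecaster reasoned that this bond was long and weak from the start, with sulfur large and polarizable. It expected the bond to stretch well past its ring value at the transition state.

B: And the carbon-oxygen bond?

A: The forecaster judged it shorter and stiffer, and it expected this bond to end up the shorter of the two at the transition state.

B: What of the transition state as a whole, and its height?

A: The forecaster expected a central transition state. It reasoned that a ring of this kind should lose sulfur dioxide on mild warming, and it settled on a barrier from that.

B: Then to the calculation. Take the carbon-sulfur bond.

A: The optimised path has C2-S9 measuring 1.85 Å at the reactant end of the path and C2-S9 measuring 2.17 Å at the transition state. The forecast of 2.55 Å for C2-S9 was 0.38 Å too long.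

B: The carbon-oxygen bond?

A: Here the calculation shows C4-O1 measuring 1.43 Å at the reactant end of the path and C4-O1 measuring 2.01 Å at the transition state. On that distance, the forecast of 2.05 Å for C4-O1 was 0.04 Å too long, which counts as a hit.

B: What do the electrons do at that point?

A: The bond orders are of Wiberg's kind, in the IAO basis and the charges are IAO charges, at B3LYP-D3(BJ)/def2-SVP. The two breaking bonds show a bond order of 0.48 for C2-S9 at the transition state and a bond order of 0.37 for C4-O1. The carbon chain has a bond order of 1.29 for C2-C7, a bond order of 1.46 for C3-C4 and a bond order of 1.38 for C7-C3, and the ring's sulfur-oxygen link has a bond order of 1.09 for O1-S9.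

B: Where does the charge sit?

A: The ring oxygen appears as O1 with a charge of -0.56 e at the reactant end of the path and O1 with a charge of -0.71 e at the transition state. Sulfur appears as S9 with a charge of 1.25 e at the reactant end of the path and S9 with a charge of 1.28 e at the transition state. The two carbons that let go are C4 with a charge of -0.05 e at the reactant end of the path and C4 with a charge of -0.12 e at the transition state, then C2 with a charge of -0.40 e at the reactant end of the path and C2 with a charge of -0.36 e at the transition state.

B: How far have the breaking bonds come?

A: C2-S9 has covered 49% of the way to its product bond order, and C4-O1 has covered 62% of the way to its product bond order. On average the two breaking bonds stand at 56% of their change in bond order. Turning to the transition state as a whole, the blind forecast that the transition state would be central holds: the saddle point is central.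

B: That leaves the energy.

A: Energies are given in electronic energy at ωB97X-D/def2-TZVP//B3LYP-D3(BJ)/def2-SVP in the gas phase, unless something else is named, and a barrier is counted from the reactant at its lowest located minimum. Across the whole step the calculation has an 8.6 kcal/mol reaction energy in electronic energy between the separate, relaxed molecules of the two sides at ωB97X-D/def2-TZVP//B3LYP-D3(BJ)/def2-SVP in the gas phase.

B: And how high is the climb out of the ring?

A: The computed climb comes out as a 22.9 kcal/mol barrier in electronic energy above the reactant at its lowest located minimum at ωB97X-D/def2-TZVP//B3LYP-D3(BJ)/def2-SVP in the gas phase. The blind forecast of 20.0 kcal/mol for the barrier in electronic energy above the reactant at its lowest located minimum at ωB97X-D/def2-TZVP//B3LYP-D3(BJ)/def2-SVP in the gas phase was 2.9 kcal/mol too low.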